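The starting molecule `C/[CH:2]=[C:8](O)/[CH:3]=[CH:5]/N` is an open chain of four reacting carbons, C2, C8, C3 and C5. C2 carries a methyl group and C5 carries an amino group, so each end of the chain has one substituent. C8, next to C2, bears a hydroxyl group. C3 has only hydrogen besides its two carbon neighbours.

What has to happen to reach `C[CH:2]1[C:8](O)=[CH:3][CH:5]1N`? The two chain ends are joined, and C5-C2 forms as the one new bond. C8-C2 drops to a single bond, and so does C3-C5. C8-C3, drawn single in the chain, rises to a double bond. The product is a cyclobutene with the methyl and amino groups on its two saturated carbons and the hydroxyl group on the double bond.

What does the saddle point look like? The reacting atoms form a ring of four atoms there, made up of C2, C8, C3 and C5. The saddle point and the minima on both sides of it were optimised at B3LYP-D3(BJ)/def2-SVP in the gas phase. Every other level taken up below is an energy evaluated on those same structures.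

How high is the climb from the open chain to that ring of four? A convention comes ahead of the numbers: unless something else is named, an energy here is an electronic energy at B3LYP-D3(BJ)/def2-SVP in the gas phase, and a barrier is counted from the minimum at the reactant end of the path. For the geometry's own level the calculation gives a barrier of 33.8 kcal/mol in electronic energy above the minimum at the reactant end of the path at B3LYP-D3(BJ)/def2-SVP in the gas phase.

What does the same functional give once its dispersion term is left out? The calculation gives a barrier of 34.6 kcal/mol in electronic energy above the minimum at the reactant end of the path at B3LYP/def2-SVP//B3LYP-D3(BJ)/def2-SVP in the gas phase.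

What do the two other functionals give? For one of them the calculation gives a barrier of 35.6 kcal/mol in electronic energy above the minimum at the reactant end of the path at M06-2X/def2-TZVP//B3LYP-D3(BJ)/def2-SVP in the gas phase. For the other it gives a barrier of 34.4 kcal/mol in electronic energy above the minimum at the reactant end of the path at ωB97M-V/def2-TZVP//B3LYP-D3(BJ)/def2-SVP in the gas phase.

Where does the cyclobutene lie relative to the chain? The geometry's own level yields a reaction energy of 13.2 kcal/mol in electronic energy between the minima at the two ends of the path at B3LYP-D3(BJ)/def2-SVP in the gas phase. With the dispersion term removed the calculation gives a reaction energy of 14.0 kcal/mol in electronic energy between the minima at the two ends of the path at B3LYP/def2-SVP//B3LYP-D3(BJ)/def2-SVP in the gas phase. The next functional yields a reaction energy of 11.0 kcal/mol in electronic energy between the minima at the two ends of the path at M06-2X/def2-TZVP//B3LYP-D3(BJ)/def2-SVP in the gas phase. The remaining one yields a reaction energy of 9.1 kcal/mol in electronic energy between the minima at the two ends of the path at ωB97M-V/def2-TZVP//B3LYP-D3(BJ)/def2-SVP in the gas phase.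

How much does the barrier move against the geometry's own level? As for the dispersion term, at B3LYP-D3(BJ)/def2-SVP, in electronic energy, the D3(BJ) dispersion term moves the barrier, counted from the minimum at the reactant end of the path, by 0.7 kcal/mol, which counts as about the same. Going from B3LYP-D3(BJ)/def2-SVP to M06-2X/def2-TZVP//B3LYP-D3(BJ)/def2-SVP, in electronic energy in the gas phase, raises the barrier, counted from the minimum at the reactant end of the path, by 1.8 kcal/mol. Going from B3LYP-D3(BJ)/def2-SVP to ωB97M-V/def2-TZVP//B3LYP-D3(BJ)/def2-SVP, in electronic energy in the gas phase, moves the barrier, counted from the minimum at the reactant end of the path, by 0.6 kcal/mol, which counts as about the same.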